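`C[C:4]#[N+:1][C-:2](c1c(F)c(F)c(F)c(F)c1F)[CH:6]=[C:10](C)[CH3:5]>>C/[CH:4]=[N:1]/[C:2](c1c(F)c(F)c(F)c(F)c1F)=[CH:6]\[C:10](C)=[CH2:5]`

`C[C:4]#[N+:1][C-:2](c1ccc(C#N)cc1)[CH:6]=[C:10](C)[CH3:5]>>C/[CH:4]=[N:1]/[C:2](c1ccc(C#N)cc1)=[CH:6]\[C:10](C)=[CH2:5]`

Read from left to right, both reactions drawn here are of one class: each is a [1,6] shift of hydrogen from a methyl group, cis to the dipole on the far carbon of the vinyl group, to the nitrile carbon of a C-vinyl nitrile ylide, giving a 2-azatriene.

Both reactions start from the same chain. C4, the nitrile carbon, bears a methyl group and is triply bonded to N1. N1 carries the formal plus charge and is joined to C2, which carries the formal minus charge. C2 is joined to C6, a vinyl carbon with one hydrogen, and C6 is doubly bonded to C10. C10 bears two methyl groups, and the carbon of one of them is C5, which holds H5.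

In both reactions H5-C4 forms and H5-C5 breaks. In the same step C5-C10 rises to a double bond, C10-C6 drops to a single bond and C6-C2 rises to a double bond.

The one group that is changed is the ring on C2. The pentafluorophenyl member has a benzene ring with fluorine on all five open positions. The 4-cyanophenyl member has a benzene ring with a cyano group opposite the link to C2 and hydrogen on the other four positions. C2 holds neither end of the moving hydrogen: it stands two bonds from C4 and three bonds from C5.

Each product is a neutral open chain. C4 now holds the former H5 and its methyl group and is doubly bonded to N1, N1 is singly bonded to C2, and C5 is a methylene end.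

The barriers are given at B3LYP-D3(BJ)/def2-SVP, in the gas phase, all of them; both kinds of energy rest on the geometries computed at B3LYP-D3(BJ)/def2-SVP, and the harmonic frequencies are computed there too; the two barriers have the same kind of zero: the reactant at its lowest located minimum; gaps of 1.0 kcal/mol or less are left uncalled; a free energy here means 298.15 K and an ideal gas at 1 atm for every molecule.

In electronic energy the barrier is 12.2 kcal/mol for the pentafluorophenyl member and 11.3 kcal/mol for the 4-cyanophenyl member, a gap of 0.9 kcal/mol: too close to call.

The pentafluorophenyl member's barrier stands at 11.0 kcal/mol and the 4-cyanophenyl member's at 9.9 kcal/mol in free energy: the 4-cyanophenyl member has the lower barrier, by 1.1 kcal/mol.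

The barriers move by -1.2 kcal/mol for the pentafluorophenyl member and by -1.4 kcal/mol for the 4-cyanophenyl member between electronic energy and free energy; the gap, the 4-cyanophenyl member's barrier less the pentafluorophenyl member's, goes from -0.9 kcal/mol to -1.1 kcal/mol: a move of 0.2 kcal/mol.

Among 123 counted pairs that 113 reactions of the class form, by size, the median move is 0.7 kcal/mol for a barrier and 0.3 kcal/mol for a gap, and eight gaps of ten move by 0.8 kcal/mol or less; of the 40 pairs whose gap is called in electronic energy, the order in free energy is the same in 30, the reverse in none and too close to call in 10; this pair is among those counted.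

When a further pair of the class is taken up, the estimate of the gap in free energy is the gap in electronic energy, to within 0.8 kcal/mol in eight cases of ten; the barriers themselves move at least twice as far: 0.7 kcal/mol in the median against 0.3 kcal/mol; these numbers leave aside how near the harmonic treatment comes to the truth.

The gap of this pair moves by 0.2 kcal/mol, which lies within the 0.8 kcal/mol that covers eight cases of ten; the order of the two is too close to call in electronic energy and called in free energy, with the 4-cyanophenyl member the lower.

How often such an estimate holds was counted on some computed cases of the class; for further cases it may hold less often.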